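How high is the barrier for the aryl ring to swing past the fused heterocycle? We sketch the molecule first: `Cc1cc(C)c(-n2n[n:1][c:4]3c2nc(C)[n:9][c:10]3-[c:5]2[cH:6]ccc[c:7]2[C:8](F)(F)[F:2])c(C)c1`. The bond C10-C5 joins a benzene ring to the six-membered ring of a fused bicyclic core, and the five-membered ring of that core carries a trimethylphenyl group on a nitrogen beside the ring fusion. What happens here is a turn around the bond linking two aromatic rings, by way of the flat form. Now we label the drawing atom by atom. Around C10-C5, C7 bears a trifluoromethyl group, C6 bears a hydrogen, C4 belongs to a fused ring and N9 is bare. Then we swing the ring through on the board. In the flat form C4 lines up with C6, and N9 with C7. OrbMol v2 (a neural network potential) provided both geometries and energies.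

The forecaster saw only the drawing and the motion, and reasoned that neither flank of the heterocycle carried a substituent, which made this much easier than a biaryl with blocked ortho positions. In the flat form H6 lay near N1, a contact the forecaster took as harmless and perhaps weakly attractive. The cost was placed on the other side, where the trifluoromethyl group had to pass N9 and a fluorine such as F2 was pushed against the nitrogen lone pair, crowded and repelled at once. The forecaster thought the group would ease this by rotating until two fluorines straddled the plane, with the angles at C10 and C5 widening and the rings puckering slightly. Conjugation in the flat form was counted as a small rebate. That added up to a moderate barrier, well above an unsubstituted biaryl and far below a doubly blocked one. At the start the forecaster pictured the rings clearly twisted, somewhat short of perpendicular, as N9 was small and some conjugation survived.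

With that forecast on the board, we turn to the calculated path. The potential imitates ωB97M-V with def2-TZVPD. We read the geometry first. The angle between the two ring planes reads 0° at the top, against about 50° at the outset and about 50° at the finish. At the top the torsion angle C4-C10-C5-C7 comes to 180°. The guess for the twist at the start, 58°, lay about 8° too wide. Then we look along the edges of the two rings. At the top, where C4 meets C6, N1···H6 is down to 2.13 Å. Where N9 passes C7, the nearest approach is N9···F2 at 2.69 Å. The angle N9-C10-C5 is 119° at all three points. The group joined through C7-C8 turns as well, and the torsion C5-C7-C8-F2 is -62° at the top. We come to the energy last. The zero is the starting form, with gas-phase electronic energy. The path asks for a climb of 3.0 kcal/mol to the saddle point. The path started from one starting conformer. On the barrier the forecaster gave 8.0 kcal/mol, which is 5.0 kcal/mol too high. The end minus the start is 0.0 kcal/mol, too little to call one the lower. Only this passage was computed, not the one that brings C4 past C7.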